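Question: follow the ring closure of `C=C(C)/N=C/N` to `CC1=NC(N)C1` along its path, and say where the transition state lies, how high it is, and how the bonds change.

Answer. Start from the labelled structures, `C[C:8](/[N:9]=[CH:5]/N)=[CH2:1]>>C[C:8]1=[N:9][CH:5](N)[CH2:1]1`. In the reactant, C8 carries a methyl group and is doubly bonded to the methylene carbon C1. C8 is also singly bonded to N9, and N9 is doubly bonded to C5. C5 carries a hydrogen and an amino group. The four reacting atoms are thus a chain, running from C1 through C8 and N9 to C5, with a double bond at each end of it and a single bond in the middle. The methyl group and the amino group both stay where they are throughout.

In the product the two ends of the chain are joined, so a four-membered ring is drawn. One bond forms, C5-C1. C8-C1 drops to a single bond. C8-N9 rises to a double bond. C5-N9 drops to a single bond. C5 ends up with four single bonds, still holding its amino group, and C1 stays a methylene carbon, now a member of the ring. At the transition state the reacting atoms form a ring of four atoms.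

Three things are open. How does the gap between the two chain ends develop along the path? Where on that path is the top, and how high is it? Do the four bond changes come in one go or in separate portions?

Two conventions are needed beforehand. For the energies, unless something else is named, an energy here is an electronic energy at B3LYP-D3(BJ)/def2-SVP in the gas phase, and a barrier is counted from the minimum at the reactant end of the path. For the bonding, by bond order is meant the Wiberg bond order in the IAO basis, by charge the IAO charge.

The thing to look at near the reactant end is the distance between the methylene carbon and the carbon that bears the amino group. In the calculation, 2% into the stretch of the path in which the bonds change, the electronic energy at B3LYP-D3(BJ)/def2-SVP in the gas phase stands at 17.6 kcal/mol above the minimum at the reactant end of the path; C5-C1 is 2.49 Å long (bond order 0.10).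

Next comes the question of the top. On its location, the transition state lies at 58% of the stretch of the path in which the bonds change. Judged by how far the bond changes have come, the transition state is central. The new bond itself can be placed on the same scale: C5-C1 reaches half of its change at 56% of the stretch of the path in which the bonds change. The height of the saddle point comes out as a barrier of 38.0 kcal/mol in electronic energy above the minimum at the reactant end of the path at B3LYP-D3(BJ)/def2-SVP in the gas phase. A single-point energy on the same geometries yields a barrier of 36.2 kcal/mol in electronic energy above the minimum at the reactant end of the path at ωB97M-V/def2-TZVP//B3LYP-D3(BJ)/def2-SVP in the gas phase.

As for the manner of the change, along the path the bonds change in one stage.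

What remains is the product end, where the same pair of carbon atoms is the thing to inspect once more, together with the energy that the closed ring still holds. There, 98% into the stretch of the path in which the bonds change, the electronic energy at B3LYP-D3(BJ)/def2-SVP in the gas phase stands at 24.8 kcal/mol above the minimum at the reactant end of the path; C5-C1 is 1.68 Å long (bond order 0.89).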